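Start with what you can read off `C/[C:7](=[CH:3]\O)[CH2:8][N:4]=O>>C[C:7]1([N:4]=O)[CH:3](O)[CH2:8]1`: a hydroxyl group sits on C3, a methyl group sits on C7, and C8, a methylene carbon, carries the nitroso group through N4. The steps classed with this one are steps that start from one molecule, taken from two public data sets and computed anew; they share one pattern of bonds with it: a carbon-carbon bond forms, a carbon-nitrogen bond forms, a carbon-nitrogen bond breaks and a carbon-carbon double bond becomes a single bond. The class takes in which changing bonds share an atom and leaves out all else in a structure; in size the members go up to 10 non-hydrogen atoms.

What kind of molecule is the reactant? It is an open chain with no ring, an alkene whose double bond joins C3 and C7, with C8 bonded to C7. Which bonds change at the nitrogen? C8-N4 breaks, so the nitroso group parts from C8. C7-N4 forms, so that group is now bound to C7, the neighbour of the carbon that carried it. And between the carbons? C8-C3 forms, and C7-C3 drops to a single bond. What does the product have that is new? It has a three-membered ring of C3, C7 and C8, in which C7 bears the methyl group and the nitroso group, C3 bears the hydroxyl group and one hydrogen, and C8 bears two hydrogens. And at the saddle point? There the reacting atoms form a ring of four atoms.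

In this class one molecule passes through the saddle point; its barriers here are measured from the minimum at the reactant end of the path, at B3LYP-D3(BJ)/def2-SVP, gas phase, on that level's own geometries and harmonic frequencies. Zero-point energy is what a molecule's vibrations keep at absolute zero; a barrier takes in its change from starting point to saddle point. -2.3 kcal/mol: that is the correction of this step, whose barrier is 60.1 kcal/mol in electronic energy and 57.8 kcal/mol with zero-point energy. 180 steps of the class are counted: their median correction is -2.0 kcal/mol, and four of five run from -3.8 kcal/mol to -1.2 kcal/mol; this step's correction lies inside that range. On a further step of the class take 2.0 kcal/mol off the electronic barrier and keep a margin of 1.8 kcal/mol: that held in at least four of five counted steps. Tried on this step: 60.1 kcal/mol with 2.0 kcal/mol taken off comes to 58.1 kcal/mol; the calculation gives 57.8 kcal/mol: 0.3 kcal/mol off, inside the margin. This step's electronic barrier is better taken from ωB97M-V/def2-TZVP, which on the same geometries gives 68.5 kcal/mol.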